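Question: how high is the barrier for the addition of `O=C=CC(F)(F)F` to `CC1=CC1`, and on what does the quoted number depend?

Read the structures as drawn. In `O=[C:7]=[CH:9]C(F)(F)F` the carbon C7 carries the oxygen and is doubly bonded to C9, and C9 bears a hydrogen and the trifluoromethyl group. In `C[C:2]1=[CH:5]C1` the ring double bond joins C2, which bears the methyl group, to C5, which bears a hydrogen. On the way to `C[C@:2]12C[C@H:5]1[C@@H:9](C(F)(F)F)[C:7]2=O` C7-C2 forms and C9-C5 forms, while C9-C7 drops to a single bond and C2-C5 drops to a single bond. The carbonyl group stays.

The forecaster reasoned that the trifluoromethyl group should make the first partner more electrophilic. It reasoned that the three-membered ring should be an unusually reactive alkene, since part of its ring tension would be released once the double bond is gone. The forecaster concluded that the barrier should be low. The forecaster argued that trading two pi bonds for two sigma bonds would release much energy, and that the release of ring tension should add to it. It thought that the small rings kept in the product would take some of this back.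

A convention for the energies is needed now: what follows is electronic energy at ωB97M-V/def2-TZVP on geometries from B3LYP-D3(BJ)/def2-SVP in the gas phase wherever nothing else is named, with each barrier counted from the separated molecules. With it, the saddle point stands at a 21.4 kcal/mol barrier in electronic energy above the separated molecules at ωB97M-V/def2-TZVP//B3LYP-D3(BJ)/def2-SVP in the gas phase. On this height, the blind forecast of 8.0 kcal/mol for the barrier in electronic energy above the separated molecules at ωB97M-V/def2-TZVP//B3LYP-D3(BJ)/def2-SVP in the gas phase came out 13.4 kcal/mol too low. The product side lies at a -53.5 kcal/mol reaction energy in electronic energy between the separate, relaxed molecules of the two sides at ωB97M-V/def2-TZVP//B3LYP-D3(BJ)/def2-SVP in the gas phase. The blind forecast of -52.0 kcal/mol for the reaction energy in electronic energy between the separate, relaxed molecules of the two sides at ωB97M-V/def2-TZVP//B3LYP-D3(BJ)/def2-SVP in the gas phase came out 1.5 kcal/mol too high, which counts as a hit.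

Next, the starting point of the count. The two partners form a complex, and from it the calculation finds a 24.9 kcal/mol barrier in electronic energy above the complex of the two partners at ωB97M-V/def2-TZVP//B3LYP-D3(BJ)/def2-SVP in the gas phase. At the level of the geometries, counted from the complex of the two partners the barrier in electronic energy at B3LYP-D3(BJ)/def2-SVP in the gas phase is 4.6 kcal/mol higher than counted from the separated molecules. The depth of the complex is no sharp number here: in a double-zeta basis close partners borrow each other's basis functions, and that lowers both the complex and the transition state by a few kcal/mol against the separated molecules.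

Then the level of theory, on unchanged geometries: the barrier in electronic energy above the separated molecules in the gas phase, always with the saddle point and the minima on both sides as optimised at B3LYP-D3(BJ)/def2-SVP, comes to 14.9 kcal/mol at B3LYP-D3(BJ)/def2-SVP, 17.9 kcal/mol at B3LYP-D3(BJ)/def2-TZVP, 12.1 kcal/mol at PBE0-D3(BJ)/def2-SVP and 21.4 kcal/mol at ωB97M-V/def2-TZVP. As shifts, set against B3LYP-D3(BJ)/def2-SVP, B3LYP-D3(BJ)/def2-TZVP//B3LYP-D3(BJ)/def2-SVP raises the barrier, counted from the separated molecules, by 3.0 kcal/mol, both in electronic energy in the gas phase, and set against B3LYP-D3(BJ)/def2-SVP, PBE0-D3(BJ)/def2-SVP//B3LYP-D3(BJ)/def2-SVP lowers the barrier, counted from the separated molecules, by 2.8 kcal/mol, both in electronic energy in the gas phase.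

The medium comes at the end. For acetonitrile, going from the gas phase to a conductor-like polarizable continuum model of acetonitrile at B3LYP-D3(BJ)/def2-SVP, in electronic energy, lowers the barrier, counted from the separated molecules, by 4.8 kcal/mol, and going from the gas phase to the SMD (solvation model based on density) continuum model of acetonitrile at B3LYP-D3(BJ)/def2-SVP, in electronic energy, lowers the barrier, counted from the separated molecules, by 4.3 kcal/mol. For toluene, going from the gas phase to a conductor-like polarizable continuum model of toluene at B3LYP-D3(BJ)/def2-SVP, in electronic energy, lowers the barrier, counted from the separated molecules, by 2.4 kcal/mol, and going from the gas phase to the SMD (solvation model based on density) continuum model of toluene at B3LYP-D3(BJ)/def2-SVP, in electronic energy, lowers the barrier, counted from the separated molecules, by 1.4 kcal/mol.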